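How do I read this step from its drawing, and how high is its barrier?

Let us take it patiently, starting with the reaction as drawn: `CC[C:4]#[N+:1][CH2-:2].COC[CH:8]=[CH2:7]>>CC[C:4]1=[N:1][CH2:2][C@@H:8](COC)[CH2:7]1`.

The step drawn here, read from left to right, is a 1,3-dipolar cycloaddition of a nitrile ylide to an alkene.

The nitrile ylide is `CC[C:4]#[N+:1][CH2-:2]`, and its three reacting atoms run C4, N1, C2. An ethyl group sits on C4, at one end of the triple bond, and N1 at the other end carries the formal positive charge. C2 is a methylene end bound to N1, and it carries the formal negative charge. The alkene is `COC[CH:8]=[CH2:7]`, with its carbon-carbon double bond between C7 and C8. C7 is a terminal methylene. C8 bears one hydrogen and a methoxymethyl group, whose ether oxygen stands one carbon away from C8. Two bonds form: C4-C7 joins the ethyl-bearing end of the ylide to the terminal alkene carbon, and C2-C8 joins the methylene end to the substituted alkene carbon. C7-C8 drops to a single bond, and C4-N1 drops from a triple to a double bond. In the product, `CC[C:4]1=[N:1][CH2:2][C@@H:8](COC)[CH2:7]1`, the atoms C4, N1, C2, C8 and C7 make up a five-membered ring, with a ring double bond at N1 and no formal charges. C8 is drawn there as a stereocentre with one defined configuration.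

The geometries are those optimised in the gas phase, and a solvent model enters by single-point energies on them; each barrier stands above the separated molecules; the level is B3LYP-D3(BJ)/def2-SVP throughout, and the kind of energy is electronic.

For this step a barrier of 2.5 kcal/mol in the gas phase stands beside one of 3.8 kcal/mol in a conductor-like polarizable continuum model of toluene; that makes a shift of +1.3 kcal/mol.

Across the 166 steps counted in this class, the same change of medium shifts the barrier by +1.0 kcal/mol in the median, and by +0.5 kcal/mol to +1.5 kcal/mol in eight of ten; this step, itself counted, lies within that span.

Should a further step of the class come up, the estimate of the barrier in the conductor-like model of toluene is the value in the gas phase plus 1.0 kcal/mol, the margin being 0.5 kcal/mol (so far does the span reach from its median); the margin takes up the spread of the shift: how near a continuum model comes to a real solvent is another matter.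

For the step at hand, 2.5 kcal/mol plus 1.0 kcal/mol gives 3.5 kcal/mol; the calculation in the conductor-like model of toluene gives 3.8 kcal/mol, so that 0.3 kcal/mol lies between the two, inside the margin; the barrier in the gas phase, left as it is, lies 1.3 kcal/mol from the value computed in the conductor-like model of toluene.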